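I start with the drawing: `CC(=O)/[CH:9]=[N+:2](\C)[CH2-:7].C/[CH:8]=[CH:1]/CC#N>>CC(=O)[C@@H:9]1[N:2](C)[CH2:7][C@@H:1](CC#N)[C@@H:8]1C`. C9 carries an acetyl group and stands double-bonded to N2. N2 carries a methyl group and a positive charge. C7 is a bare methylene end with a negative charge. On the alkene, C8 carries a methyl group. C1 carries a methylene that bears the cyano group. I mark the two new bonds. C9-C8 forms. C7-C1 forms. C8-C1 drops to a single bond, and so does C9-N2. The product has a five-membered ring.

As drawn, from left to right, this step is a 1,3-dipolar cycloaddition of an azomethine ylide to an alkene.

Before any number, I retell what the forecaster made of this. The forecaster reasoned that the acetyl group would stabilize the ylide. The forecaster reasoned that a methylene would insulate the cyano group from the alkene. It thought the alkene essentially neutral. The forecaster judged such a partner a poor match for a stabilized ylide. It expected a barrier above that of electron-poor alkenes. It reasoned that two pi bonds would become two strong single bonds. It expected those gains to outweigh the delocalization lost from the ylide.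

Now I need a number. Unless something else is named, barriers are counted from the separated molecules and given in electronic energy, in the gas phase, at ωB97M-V/def2-TZVP//B3LYP-D3(BJ)/def2-SVP.

The calculation finds a 4.6 kcal/mol barrier in electronic energy above the separated molecules at ωB97M-V/def2-TZVP//B3LYP-D3(BJ)/def2-SVP in the gas phase. The blind forecast of 24.0 kcal/mol for the barrier in electronic energy above the separated molecules at ωB97M-V/def2-TZVP//B3LYP-D3(BJ)/def2-SVP in the gas phase turned out 19.4 kcal/mol too high.

I keep the same saddle point and change the kind of energy, one term at a time. Zero-point energy is the energy of vibration that a molecule keeps even in its lowest state. With that term included, I have a 6.1 kcal/mol barrier in electronic energy with zero-point energy above the separated molecules at ωB97M-V/def2-TZVP//B3LYP-D3(BJ)/def2-SVP in the gas phase. Enthalpy comes next, with a 5.7 kcal/mol barrier in enthalpy above the separated molecules at ωB97M-V/def2-TZVP//B3LYP-D3(BJ)/def2-SVP in the gas phase. Now free energy, and I commit to the plain harmonic treatment first: it gives a 17.7 kcal/mol barrier in free energy (harmonic, 1 atm) above the separated molecules at ωB97M-V/def2-TZVP//B3LYP-D3(BJ)/def2-SVP in the gas phase. With the low modes handled after Grimme, I arrive at a 19.4 kcal/mol barrier in free energy (low modes after Grimme, 1 atm) above the separated molecules at ωB97M-V/def2-TZVP//B3LYP-D3(BJ)/def2-SVP in the gas phase.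

The standard state is the remaining choice. The harmonic route then gives a 15.8 kcal/mol barrier in free energy (harmonic, 1 M) above the separated molecules at ωB97M-V/def2-TZVP//B3LYP-D3(BJ)/def2-SVP in the gas phase. The Grimme route then gives a 17.5 kcal/mol barrier in free energy (low modes after Grimme, 1 M) above the separated molecules at ωB97M-V/def2-TZVP//B3LYP-D3(BJ)/def2-SVP in the gas phase.

Now I follow the step to its end. I note a -35.7 kcal/mol reaction energy in electronic energy between the minima at the two ends of the path at B3LYP-D3(BJ)/def2-SVP in the gas phase. I also note a -45.4 kcal/mol reaction energy in electronic energy between the minima at the two ends of the path at ωB97M-V/def2-TZVP//B3LYP-D3(BJ)/def2-SVP in the gas phase. The step delivers a -60.1 kcal/mol reaction energy in electronic energy between the separate, relaxed molecules of the two sides at ωB97M-V/def2-TZVP//B3LYP-D3(BJ)/def2-SVP in the gas phase. The blind forecast of -35.0 kcal/mol for the reaction energy in electronic energy between the separate, relaxed molecules of the two sides at ωB97M-V/def2-TZVP//B3LYP-D3(BJ)/def2-SVP in the gas phase turned out 25.1 kcal/mol too high.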